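`O=C(Nc1ccccc1)c1cc2n(n1)CC[CH2:5][N:4]([C:3](=[O:2])[c:6]1ncnc[cH:7]1)[CH2:1]2`

Next to the moving part sit the carbonyl oxygen O2 and the pyrimidine ring, joined through C6 on the carbon side, and the two ring methylenes C1 and C5 on the nitrogen side.

`O=C(Nc1ccccc1)c1cc2n(n1)CC[CH2:5][N:4]([C:3](=[O:2])[c:6]1ncnc[cH:7]1)[CH2:1]2`

The axis is C3-N4. N4 belongs to a seven-membered ring fused to a pyrazole, C1 is the methylene joined directly to that pyrazole, and C5 belongs to the chain of three methylenes leading round to the pyrazole nitrogen. The far end of the pyrazole carries a phenyl amide, remote from the axis. The motion is a rotation around the bond from carbon to nitrogen of a tertiary amide. The question asks how this turn proceeds and what it costs. Geometries and energies were obtained with the neural network potential OrbMol v2.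

The forecaster treated C3-N4 as a tertiary amide link whose partial double-bond character had to be broken. The electron-poor pyrimidine ring, the forecaster reasoned, pulled on the carbonyl carbon, asked more of the nitrogen lone pair and lifted the barrier a little above that of an ordinary aromatic amide. Against this the forecaster weighed the modest twist of that ring and the real crowding in the flat start, where both nitrogen substituents were ring methylenes held in the seven-membered ring, and judged that this strain trimmed the barrier. With nothing around the molecule in the gas phase to stabilise the polar flat form, the estimate went lower still. At the saddle point the forecaster pictured the lone pair lying in the carbonyl plane and the nitrogen turning pyramidal, with C3-N4 stretching to a near single-bond length that the electron-poor acyl carbon held in check. The two rotamers were taken to differ only in which methylene faced O2. C1, beside the pyrazole, was credited with slightly more acidic hydrogens and less flexibility than C5, and thus with the better contact to the carbonyl oxygen, which left the end form marginally lower.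

What did the calculation find? Counting starts at the starting form, with gas-phase electronic energy, unless said otherwise. It located a saddle point 19.1 kcal/mol above the start in electronic energy. A single starting conformer lies behind the barrier. Thermal corrections gave a free energy barrier of 18.7 kcal/mol at 298 K (low modes after Grimme), alongside a barrier of 17.6 kcal/mol in electronic energy for the way back.

How do the two minima compare? The second minimum sits 1.5 kcal/mol above the first in electronic energy; the free energy of the step at 298 K comes to 1.4 kcal/mol.

Which atoms exchange positions? C5 and C1 trade places: C5 is on the side of O2 in the starting form, C1 in the final form. The torsion angle O2-C3-N4-C5 passes from about -5° through 69° at the top of the barrier to about 165°, and in the starting form the torsion O2-C3-N4-C1 is about -160°, at the top of the barrier -68°, in the final form about 0°. At the top of the barrier C5 and C1 straddle the carbonyl plane and lean toward O2. Only one of the two ways over the top was followed.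

What happens along the axis and around it? C3-N4 moves from 1.36 Å through 1.42 Å at the top of the barrier to 1.36 Å. At the top of the barrier the angle sum at N4 comes to about 345°; it is 355° in the starting form and 358° in the final form. In the starting form C3-O2 is 1.22 Å, at the top of the barrier 1.20 Å, in the final form 1.22 Å.

Does the pyrimidine ring take part? A turn about C3-C6 comes with the motion: the twist about C3-C6 (zero when flat) moves from about 35° through about 15° at the top of the barrier to about 40°. The potential was built to copy ωB97M-V with def2-TZVPD.

How did the forecast fare? On the barrier in electronic energy the forecaster gave 15.5 kcal/mol, which is 3.6 kcal/mol too low. The guess of 1.45 Å for the axis at the transition state ended up 0.03 Å too long. The guess of -0.4 kcal/mol for the end minus the start in electronic energy turned out 1.9 kcal/mol too low.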